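`CC(C)/[CH:2]=[S+:9]/[O-:6].C1CC1[C:8]#[CH:3]`

Start with the groups on the reacting atoms. C2 of `CC(C)/[CH:2]=[S+:9]/[O-:6]` carries an isopropyl group and one hydrogen, and it is joined by a double bond to S9. S9 carries O6 and no other group, with a formal plus charge on S9 and a formal minus charge on O6. As drawn, the isopropyl group and O6 stand trans to each other across that double bond. The other molecule, `C1CC1[C:8]#[CH:3]`, has a triple bond at the end of its chain: C3 carries one hydrogen, and C8 carries a cyclopropyl group, a three-membered carbon ring attached through one of its ring carbons. That gives the first molecule two reacting ends, a carbon with an isopropyl group and an oxygen with nothing further on it. The triple bond also has two ends, a carbon with a hydrogen and a carbon with a cyclopropyl group.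

The new bond C2-C3 forms between the isopropyl-bearing carbon and the hydrogen-bearing carbon, and the new bond O6-C8 forms between the oxygen and the cyclopropyl-bearing carbon. In the same step, C2-S9 drops to a single bond and C3-C8 drops to a double bond. The reacting atoms make up a ring of five atoms at the transition state.

The product is `CC(C)[C@@H:2]1[S:9][O:6][C:8](C2CC2)=[CH:3]1`, a five-membered ring in which sulfur and oxygen are bonded to each other, with no formal charges left. The isopropyl group stays on C2, which keeps its hydrogen and is drawn as a single configuration. The cyclopropyl group stays on C8, now a ring carbon bearing the oxygen, and its three-membered ring is intact. C3 keeps its hydrogen as the other carbon of the ring double bond.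

This reaction's class has a card, which rests on 44 reactions of our own computing; each is, as drawn, a 1,3-dipolar cycloaddition of a sulfine (a thiocarbonyl oxide) to an alkyne, and has a path that joins its two ends; all of them are computed here along the path that bonds the substituted carbon of the alkyne to the oxygen end of the dipole, and vary in the group trans to the oxygen on the thiocarbonyl S-oxide's hydrogen-bearing carbon and in the group on the triple bond. The level is ωB97M-V/def2-TZVP//B3LYP-D3(BJ)/def2-SVP in the gas phase, the energies are electronic, and a barrier counts from the separated molecules. The card's median barrier is 17.9 kcal/mol, and eight of ten of its barriers lie between 15.9 kcal/mol and 20.4 kcal/mol. With each member left out in turn, the median of the others misses its barrier by 1.3 kcal/mol on the mean and comes within two kcal/mol for 75% of them. This reaction's own estimate, made without it, is 17.9 kcal/mol. The barrier from the calculation itself is 20.6 kcal/mol. That lies over the upper end of the span of the card's middle eight tenths. The estimate missed by 2.7 kcal/mol, too low; that is larger than the card's mean error of 1.3 kcal/mol. At the saddle point, for C2-C3 eight of ten of the card's reactions have 2.06 Å to 2.24 Å, the card estimates 2.09 Å, and the calculation gives 2.11 Å; for O6-C8 eight of ten of the card's reactions have 2.13 Å to 2.42 Å, the card estimates 2.35 Å, and the calculation gives 2.37 Å. The saddle point is early, judged by how far the bond changes have come.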